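`CC(C)/[CH:1]=[S+:8]/[O-:9].CC/[CH:4]=[CH:6]/C>>CC[C@H:4]1[C@@H:1](C(C)C)[S:8][O:9][C@@H:6]1C`

`CC(C)/[CH:1]=[S+:8]/[O-:9].C/[CH:6]=[CH:4]/C(F)(F)F>>CC(C)[C@H:1]1[S:8][O:9][C@H:6](C)[C@H:4]1C(F)(F)F`

Read from left to right, both reactions drawn here are of one class: each is a 1,3-dipolar cycloaddition of a sulfine (a thiocarbonyl oxide) to an alkene.

The single change between the two structures is the group on C4 of the alkene: an ethyl group in the ethyl member, a trifluoromethyl group in the trifluoromethyl member. The partner in both is the same sulfine, in which C1 carries a hydrogen and an isopropyl group and is double-bonded to S8; S8 carries the formal positive charge and is bonded to O9, which carries the formal negative charge. The alkene in each member is trans-disubstituted, with a C4-C6 double bond and a methyl group on C6. In both reactions two bonds form: C1-C4 joins the sulfine carbon to the alkene, and O9-C6 joins the sulfine oxygen to the other alkene carbon. C1-S8 drops to a single bond, and C4-C6 drops to a single bond. The changed group sits directly on a reacting atom: C4 is one end of the new bond C1-C4. Each product is a neutral, saturated five-membered ring running through C1, S8, O9, C6 and C4, with the isopropyl group on C1, the methyl group on C6 and the varied group on C4.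

Two barriers that lie 1.0 kcal/mol or less apart count as too close to call; either member's barrier starts from the separated molecules; both media use one set of geometries, optimised in the gas phase; the barriers are given in electronic energy, all of them at B3LYP-D3(BJ)/def2-SVP. In the gas phase one finds a barrier of 8.1 kcal/mol for the ethyl member and of 5.5 kcal/mol for the trifluoromethyl member; the gap is 2.6 kcal/mol, and the lower barrier is the trifluoromethyl member's. The barriers in a conductor-like polarizable continuum model of acetonitrile are 10.0 kcal/mol for the ethyl member and 8.6 kcal/mol for the trifluoromethyl member, a gap of 1.4 kcal/mol with the trifluoromethyl member as the lower. The ethyl member's barrier moves by +1.9 kcal/mol from the gas phase to the conductor-like model of acetonitrile, the trifluoromethyl member's by +3.1 kcal/mol; the gap, the trifluoromethyl member's barrier less the ethyl member's, goes from -2.6 kcal/mol to -1.4 kcal/mol: a move of 1.2 kcal/mol. Across 436 counted pairs of 356 reactions in this class, the same change of medium moves a barrier by 2.2 kcal/mol in the median and a pair's gap by 0.7 kcal/mol, sizes without sign; eight of ten gaps move by 1.1 kcal/mol or less; the order that is called in the gas phase, in 297 pairs, stands in the conductor-like model of acetonitrile in 252, is turned round in none and is too close to call in 45; the count takes in this pair too. If a further pair of this class is in question, take the gap in the gas phase as the estimate of the gap in the conductor-like model of acetonitrile, usually to within 1.1 kcal/mol; a barrier by itself moves by 2.2 kcal/mol in the median, at least twice as far as a gap (0.7 kcal/mol); how true the continuum model is lies outside these numbers. This pair's gap moves by 1.2 kcal/mol, beyond the allowance of 1.1 kcal/mol; the trifluoromethyl member has the lower barrier in the gas phase and in the conductor-like model of acetonitrile alike: the order holds.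

How often such an estimate holds was counted on some computed cases of the class; for further cases it may hold less often.

The def2-SVP basis is too small for the bonds of oxidised sulfur. The gas-phase barriers are better taken from ωB97M-V/def2-TZVP, which on the same geometries gives 19.3 kcal/mol for the ethyl member and 17.9 kcal/mol for the trifluoromethyl member. In acetonitrile, by the same solvent shifts as above, they become 21.2 kcal/mol for the ethyl member and 21.0 kcal/mol for the trifluoromethyl member, so there the two barriers are too close to rank.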